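`c1(-c2ccccc2)oc(C)c(CCOc2ccc3c(CC[C@H]3[CH:7]CC(F)(F)F)c2)n1.N#C[CH:5]=[CH2:9]`

The bond to make is C7-C9, and the bond to watch beside it is C9-C5, in this reaction: `c1(-c2ccccc2)oc(C)c(CCOc2ccc3c(CC[C@H]3[CH:7]CC(F)(F)F)c2)n1.N#C[CH:5]=[CH2:9]>>Cc1c(nc(-c2ccccc2)o1)CCOc1ccc2[C@@H](CCc2c1)[C@H:7]([CH2:9][CH:5]C#N)CC(F)(F)F`. The step is an attack of a carbon radical on an alkene with an acceptor group. On the drawn scheme nothing breaks: C7-C9 forms, and C9-C5 turns into a single bond.

Now the groups on the reacting atoms. C7 in the substrate carries one hydrogen and two carbon neighbours: a carbon of the five-membered ring and a methylene that holds the trifluoromethyl group. C9 is the bare methylene end of the acrylonitrile, and C5 carries the cyano group. The rest of the substrate, the oxazole ring with its phenyl group and the ether chain to the benzene ring, holds no reacting atom. In the product C7 is drawn as a stereocentre, and the radical carbon is drawn at C5, next to the cyano group.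

How close do C7 and C9 come at the saddle point, and how much does C9-C5 stretch there? For the alkene bond, the calculation gives C9-C5 at 1.33 Å at the reactant end. The optimised structures then show C7-C9 of length 2.30 Å in the transition state, with C9-C5 measuring 1.36 Å in the transition state. On the other side of the arrow come C7-C9 measuring 1.55 Å at the end of the path and C9-C5 measuring 1.49 Å at the path's end.

How high is the climb, and where does the energy stand on the product side? A word on the energies: gas-phase electronic energy is meant, counted from the partners' complex. The source of both geometries and energies is OrbMol v2, a neural network potential. For the addition of C7 to C9 the calculation gives a barrier of 5.6 kcal/mol. For the whole step, it has a reaction energy of -25.9 kcal/mol, from start to end of the path. The barrier is counted from a single arrangement and conformer of the partners, and a lower one is not ruled out. The potential mimics ωB97M-V/def2-TZVPD.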